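The question is which bonds change in `CC(C)S[C:9]([O:4][CH2:5][CH:6]=[CH2:8])=[S:2]>>CC(C)S[C:9](=[O:4])[S:2][CH2:8][CH:6]=[CH2:5]`, and what the calculation gives for the barrier of this step.

S2-C8 forms and O4-C5 breaks. The step drawn here, read from left to right, is a [3,3] rearrangement of an O-allylic thiono compound to the S-allylic thiolo compound, drawn as one step. The reactant, `[CH2:8]=[CH:6][CH2:5][O:4][C:9](=[S:2])SC(C)C`, has C9 at its centre, bonded to three heteroatoms: S2 by a double bond, O4 by a single bond, and a further sulfur that carries an isopropyl group. O4 bears a chain of three carbons: C5 is a methylene carbon, C6 carries one hydrogen, and C8 is the methylene end of the double bond to C6. The product, `[CH2:5]=[CH:6][CH2:8][S:2][C:9](=[O:4])SC(C)C`, is an isomer of the reactant: the chain stands on S2 through C8, and C5 is now its methylene end. C9-O4 rises to a double bond, and S2-C9 drops to a single bond. Within the chain, C5-C6 rises to a double bond and C6-C8 drops to a single bond. At the saddle point S2, C9, O4, C5, C6 and C8 form a ring of six atoms, in the chair shape.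

Every barrier here is an electronic energy at B3LYP-D3(BJ)/def2-SVP; a solvent model enters by single points alone, on the geometries optimised in the gas phase; each barrier stands above the reactant at its lowest located minimum. From the gas phase to a conductor-like polarizable continuum model of acetonitrile this step's barrier goes from 24.3 kcal/mol to 22.9 kcal/mol: a change of -1.4 kcal/mol. Across the 367 steps counted in this class, a median shift of -1.6 kcal/mol is found, and a span of -2.5 kcal/mol to -0.5 kcal/mol for eight of ten; this step is one of the counted; it lies within that span. Should a further step of the class come up, its barrier in the gas phase less 1.6 kcal/mol stands for the one in the conductor-like model of acetonitrile, the margin being 1.1 kcal/mol, the farthest that the span runs from its median; the margin takes up the spread of the shift: how near a continuum model comes to a real solvent is another matter; at 1.1 kcal/mol the margin is over half of the median's 1.6 kcal/mol: the rule says which way the barrier shifts rather than how far. This step's barrier by the rule is 24.3 kcal/mol less 1.6 kcal/mol, which is 22.7 kcal/mol, while the conductor-like model of acetonitrile gives 22.9 kcal/mol, and that leaves 0.2 kcal/mol, inside the margin; with nothing taken off the gap would be 1.4 kcal/mol.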